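In `Clc1cccc([C:3]2=[CH:9][C:5](=[O:2])[C:10](=[O:6])[O:7]2)c1>>Clc1cccc([C:3]([CH:9]=[C:5]=[O:2])=[O:7])c1.[C-:10]#[O+:6]`, what becomes of the bonds O7-C10 and C10-C5, and which bonds are made?

As drawn, from left to right, this step is a loss of carbon monoxide from a furan-2,3-dione to an alpha-oxoketene.

What does the reactant hold? It is a five-membered ring of one oxygen atom and four carbon atoms. O7 links C3 to C10. C10 carries O6 as a carbonyl oxygen, and C5 carries O2 in the same way. C9 bears one hydrogen and stands between C5 and C3, with a double bond to C3. C3 also bears a phenyl ring with chlorine at a meta position.

Which bonds are gone on the product side? O7-C10 and C10-C5 break, and the ring opens. Both breaks are at C10, which leaves with O6 as carbon monoxide. C10-O6 rises to a triple bond.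

Which bonds are new? No bond forms between atoms that were apart in the reactant. Three bonds of the remaining chain change as drawn: O7-C3 rises to a double bond, C9-C3 drops to a single bond, and C5-C9 rises to a double bond. The larger product has a ketone at C3, where O7 is now the carbonyl oxygen, and a ketene at C5, which is double-bonded to C9 and to O2.

One set of geometries, optimised at B3LYP-D3(BJ)/def2-SVP, serves both levels; electronic energies in the gas phase are used throughout; reaction energies are differences between the separate, relaxed molecules of the two sides. At B3LYP-D3(BJ)/def2-SVP this step's reaction energy is 21.8 kcal/mol; at B3LYP-D3(BJ)/def2-TZVP it is 15.3 kcal/mol: a shift of -6.5 kcal/mol. Among the 350 steps counted for this class, shifts run from -7.7 kcal/mol to -6.1 kcal/mol in eight cases of ten, with a median of -6.6 kcal/mol; this step is among those counted and lies inside that span. Given a further step of the class, its reaction energy at B3LYP-D3(BJ)/def2-SVP less 6.6 kcal/mol stands for the one at B3LYP-D3(BJ)/def2-TZVP, give or take 1.1 kcal/mol, as far as that span reaches from the median; the margin tells how well the one level can stand in for the other in this class, not how accurate either is. Worked on this step, 21.8 kcal/mol less 6.6 kcal/mol makes 15.2 kcal/mol; at B3LYP-D3(BJ)/def2-TZVP the calculation gives 15.3 kcal/mol, 0.1 kcal/mol away, inside the margin.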